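The forecaster pictured an insertion on seeing the two structures: the carbon-carbon double bond of one molecule would enter a carbon-carbon single bond of the other. Partner A is `C[CH2:5][CH:7]=O`, which bears C5 and C7, and partner B is `N/[CH:4]=[CH:9]\O`, which bears C4 and C9. As drawn, C7 carries the aldehyde oxygen and is bonded to C5. C4 carries the amino group, C9 carries the hydroxyl group, and a double bond joins those two atoms. Two bonds form, C7-C9 and C4-C5, and one breaks, C7-C5, while C4-C9 drops to a single bond. C5 thus moves from C7 to C4.

How costly should that be? The forecaster reasoned that a strong sigma bond would have to break while two new bonds were made in a single event. Such a bond would have no low-lying orbital to engage. The migrating carbon would also have to pass through a pentacoordinate-like arrangement. The forecaster thought that the nitrogen and the hydroxyl group would make the alkene strongly electron rich and would soften this somewhat. The forecaster concluded that the cleavage of the sigma bond would remain the main item in the cost of the step.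

What should the transition state look like? The forecaster reasoned that C9 would be a good nucleophile toward the carbonyl carbon C7. The forecaster expected C7-C9 to be well advanced at that point. C7-C5 should be stretched but not yet gone. The forecaster concluded that the transition state would be central, since the forming bond would be advanced and the breaking bond only moderately stretched.

Does the path pass through an intermediate? The path runs in one stage.

How high is the climb? Unless something else is named, an energy here is an electronic energy at M06-2X/def2-TZVP on geometries from B3LYP-D3(BJ)/def2-SVP in the gas phase, and a barrier is counted from the separated molecules. A first estimate comes to a 41.9 kcal/mol barrier in electronic energy above the separated molecules at B3LYP-D3(BJ)/def2-SVP in the gas phase. On the convention just stated, the calculation gives a 48.1 kcal/mol barrier in electronic energy above the separated molecules at M06-2X/def2-TZVP//B3LYP-D3(BJ)/def2-SVP in the gas phase. The blind forecast of 48.0 kcal/mol for the barrier in electronic energy above the separated molecules at M06-2X/def2-TZVP//B3LYP-D3(BJ)/def2-SVP in the gas phase came out 0.1 kcal/mol too low, which counts as a hit.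

What does each partner pay to reach that arrangement? The electronic distortion energy of partner A at B3LYP-D3(BJ)/def2-SVP in the gas phase, 73.8 kcal/mol, is larger than that of partner B, 27.2 kcal/mol. Against that stands an electronic interaction energy of -59.0 kcal/mol between the two distorted partners at the transition state at B3LYP-D3(BJ)/def2-SVP in the gas phase.

What do the changing bonds measure? Take the new bond between C7 and C9. The calculation has C7-C9 measuring 1.51 Å at the product end of the path and C7-C9 measuring 1.56 Å at the transition state. The forecast of 1.95 Å for C7-C9 came out 0.39 Å too long.

Now the bond that is lost between C7 and C5. The optimised path shows C7-C5 measuring 1.51 Å at the reactant end of the path and C7-C5 measuring 2.04 Å at the transition state. The forecast of 2.15 Å for C7-C5 came out 0.11 Å too long, which counts as a hit.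

The remaining new bond, between C4 and C5, spans C4-C5 measuring 2.38 Å and C4-C5 measuring 1.54 Å at the product end of the path.

Which motion carries the molecules over the top? The saddle point has a single imaginary frequency of 479i cm-1. C7-C5 makes up 81% of the stretching of the three forming and breaking bonds in the imaginary mode. C4-C5 makes up 15% of the stretching of the three forming and breaking bonds in the imaginary mode, and C7-C9 makes up 3% of the stretching of the three forming and breaking bonds in the imaginary mode.

Does charge pass between the two molecules on the way up? The bond orders are of Wiberg's kind, in the IAO basis and the charges are IAO charges, at B3LYP-D3(BJ)/def2-SVP. Partner A has taken up 0.44 e of charge at the transition state, and partner B has given up 0.44 e of charge at the transition state.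

How far has each bond come, and where does that leave the transition state? Along the path C7-C9 changes before C4-C5, and along the path C7-C9 changes before C7-C5. C7-C9 has made 88% of its change in bond order at the transition state, while C4-C5 has made 25% of its change in bond order. C7-C5 has made 51% of its change in bond order, and on average the three forming and breaking bonds stand at 55% of their change in bond order. The blind forecast that the transition state would be central holds: the transition state is central.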